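`C/[N:7]=[CH:8]/[CH:3]=[CH:2]\[O:1][C:4](=O)c1ccc([N+](=O)[O-])cc1`

On the left-hand structure, O1 carries a carbonyl carbon, C4, which also bears a benzene ring with a nitro group para to it, while N7, at the other end of the chain, carries a methyl group and a double bond to C8. The reaction as drawn is `C/[N:7]=[CH:8]/[CH:3]=[CH:2]\[O:1][C:4](=O)c1ccc([N+](=O)[O-])cc1>>C[N:7](/[CH:8]=[CH:3]\[CH:2]=[O:1])[C:4](=O)c1ccc([N+](=O)[O-])cc1`. As drawn, from left to right, this step is a 1,5-shift of an acyl group from oxygen to nitrogen.

The starting molecule, `C/[N:7]=[CH:8]/[CH:3]=[CH:2]\[O:1][C:4](=O)c1ccc([N+](=O)[O-])cc1`, is an open chain attached to that ring: an enol ester of para-nitrobenzoic acid, with the imine carbon C8 joined to the alkene carbon C3. C2, C3 and C8 each carry one hydrogen, and the drawing puts O1 and C8 on the same side of the double bond between C2 and C3.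

The product, `C[N:7](/[CH:8]=[CH:3]\[CH:2]=[O:1])[C:4](=O)c1ccc([N+](=O)[O-])cc1`, is an amide of the same acid. Its nitrogen, N7, has three carbon neighbours: the methyl carbon, C8 and C4. C2 is now an aldehyde carbon, with O1 as its carbonyl oxygen, and the drawing puts N7 and C2 on the same side of the double bond between C8 and C3.

On the product side, N7-C4 is the new bond, and O1-C4 is gone. C4 passes from O1 to N7, taking its carbonyl oxygen and the nitro-bearing ring with it. Along the chain, C8-C3 rises to a double bond and C2-O1 rises to a double bond. N7-C8 drops to a single bond, and C3-C2 drops to a single bond.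

The geometries come from B3LYP-D3(BJ)/def2-SVP and stay the same at both levels; reaction energies are differences between the reactant and the product, each at its lowest located minimum; electronic energies in the gas phase are used throughout. From B3LYP-D3(BJ)/def2-SVP to ωB97M-V/def2-TZVP this step's reaction energy goes from -6.3 kcal/mol to -3.6 kcal/mol: the reaction energy shifts by +2.7 kcal/mol. Within the class, over 156 counted steps, shifts run from +0.7 kcal/mol to +3.4 kcal/mol in eight cases of ten, with a median of +2.6 kcal/mol; this step, one of those counted, lies inside that span. For a further step in this class, add 2.6 kcal/mol to the value at B3LYP-D3(BJ)/def2-SVP, and the result estimates that step's reaction energy at ωB97M-V/def2-TZVP; 1.9 kcal/mol is the margin, as far as that span reaches from the median; the margin tells how well the one level can stand in for the other in this class, not how accurate either is. For this step the rule yields -6.3 kcal/mol plus 2.6 kcal/mol, that is -3.7 kcal/mol; the value computed at ωB97M-V/def2-TZVP is -3.6 kcal/mol, a gap of 0.1 kcal/mol, inside the margin.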